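In `CO[C:9](=[CH2:8])[CH2:7][O:4][C:5]#[N:2]>>CO[C:9]([CH2:8][N:2]=[C:5]=[O:4])=[CH2:7]`, the bond to be made is N2-C8 and the bond to be broken is O4-C7. As drawn, from left to right, this step is a [3,3]-sigmatropic rearrangement of an allylic cyanate or thiocyanate to an isocyanate or isothiocyanate. The reactant `[CH2:8]=[C:9]([CH2:7][O:4][C:5]#[N:2])OC` is an allylic cyanate: the methylene carbon C7 bears O4, and O4 carries the cyano group, in which C5 is triple-bonded to N2. C7 is joined to C9, which bears a methoxy group and is double-bonded to the terminal methylene carbon C8. The product `[CH2:7]=[C:9]([CH2:8][N:2]=[C:5]=[O:4])OC` is an allylic isocyanate: the methylene carbon C8 bears N2, and N2, C5 and O4 make up the isocyanate group, with a double bond on each side of C5. C9-C8 drops to a single bond, while C7-C9 rises to a double bond, leaving C7 as the terminal methylene carbon. C5-O4 rises to a double bond, and N2-C5, triple in the reactant, is double in the product. At the transition state the reacting atoms form a ring of six atoms. The two levels differ in how the energy is computed, not in the structures: the geometries are those of B3LYP-D3(BJ)/def2-SVP; all energies are electronic energies in the gas phase; reaction energies are differences between the reactant and the product, each at its lowest located minimum. From B3LYP-D3(BJ)/def2-SVP to ωB97M-V/def2-TZVP this step's reaction energy goes from -32.5 kcal/mol to -28.2 kcal/mol: the reaction energy shifts by +4.3 kcal/mol. In this class, with 378 steps counted, shifts run from +2.3 kcal/mol to +8.8 kcal/mol in eight cases of ten, with a median of +5.6 kcal/mol; among those counted, this step lies inside that span. For a further step of this class, the class's rule gives that step's reaction energy at ωB97M-V/def2-TZVP as the one at B3LYP-D3(BJ)/def2-SVP plus 5.6 kcal/mol, allowing 3.3 kcal/mol (how far that span reaches from its median); that margin is on the change of level alone. Applied to this step, the rule turns -32.5 kcal/mol into -26.9 kcal/mol (plus 5.6 kcal/mol); at ωB97M-V/def2-TZVP the calculation gives -28.2 kcal/mol, 1.3 kcal/mol away, inside the margin.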